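Student: Looking at `C[C:9](=[O:1])[CH:7]=[C:8]=[O:3].C[C:6](c1cccc([N+](=O)[O-])c1)=[O:10]>>C[C:9]1=[CH:7][C:8](=[O:3])[O:10][C@:6](C)(c2cccc([N+](=O)[O-])c2)[O:1]1`, which bonds have to be made and broken, and what do I allow for when I read the barrier of this step?

Tutor: Two bonds have to be made, O1-C6 and C8-O10. The remaining changes are changes of bond order, and every atom stays bonded to its old neighbours. As drawn, from left to right, this step is a [4+2] cycloaddition of an alpha-oxoketene with a carbonyl compound to a 1,3-dioxin-4-one.

Take the partners one at a time. `C[C:9](=[O:1])[CH:7]=[C:8]=[O:3]` is the alpha-oxoketene. Its C7 carries one hydrogen and is doubly bonded to C8, and C8 is doubly bonded to O3. C7 also bears an acetyl group, whose carbonyl carbon C9 holds a methyl group and is doubly bonded to O1. `C[C:6](=[O:10])c1cccc([N+](=O)[O-])c1` is a ketone. Its carbonyl carbon C6 is doubly bonded to O10, and it holds a methyl group and a phenyl ring with a nitro group in the meta position.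

The chain O1, C9, C7, C8 of the alpha-oxoketene meets the pair C6 and O10 of the ketone. O1-C6 forms at one end of that chain, and C8-O10 forms at the other. C6-O10 drops to a single bond, O1-C9 drops to a single bond, and C7-C8 drops to a single bond. C9-C7 rises to a double bond.

What is new in the product is a ring of six atoms: C6, O1, C9, C7, C8 and O10. C6 now bears the two ring oxygens O1 and O10 beside its methyl group and its nitrophenyl ring, and it is drawn with one configuration. C8 is now a ring carbonyl carbon, with O3 as its carbonyl oxygen and O10 as its new neighbour.

On geometries from B3LYP-D3(BJ)/def2-SVP throughout: electronic energies in the gas phase, with barriers from the complex of the two partners. From the separated molecules this step's barrier at B3LYP/def2-SVP reads 5.5 kcal/mol; they first bind to a complex 1.7 kcal/mol below them, and from that complex the barriers here are counted. The depth of the complex is no sharp number here: in a double-zeta basis close partners borrow each other's basis functions, and that lowers both the complex and the transition state by a few kcal/mol against the separated molecules. This step's barrier reads 7.2 kcal/mol at B3LYP/def2-SVP and 8.6 kcal/mol at B3LYP-D3(BJ)/def2-SVP, a move by +1.4 kcal/mol. For that change the class's median is -0.7 kcal/mol over 248 steps computed alike; eight of ten lie between -1.7 kcal/mol and +1.4 kcal/mol; this step lies at the upper edge of that span. Add the class's median to a barrier at B3LYP/def2-SVP: in eight of ten or more of these steps the sum lay within 2.1 kcal/mol of the barrier at B3LYP-D3(BJ)/def2-SVP; on a next step of the class allow for as much. On this step itself 7.2 kcal/mol with the median added gives 6.5 kcal/mol, 2.1 kcal/mol from the 8.6 kcal/mol at B3LYP-D3(BJ)/def2-SVP: within that allowance; taken as it is, the barrier at B3LYP/def2-SVP misses that at B3LYP-D3(BJ)/def2-SVP by 1.4 kcal/mol; this step is itself among the 248 steps counted.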